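`C/[C:7](c1ccc([N+](=O)[O-])cc1)=[S+:2]\[O-:8].FC(F)(F)[C:1]#[CH:4]>>C[C@@:7]1(c2ccc([N+](=O)[O-])cc2)[S:2][O:8][C:1](C(F)(F)F)=[CH:4]1`

`CC(C)(C)/[C:7](C)=[S+:2]/[O-:8].FC(F)(F)[C:1]#[CH:4]>>CC(C)(C)[C@@:7]1(C)[S:2][O:8][C:1](C(F)(F)F)=[CH:4]1`

Each of the two reactions drawn here, read from left to right, is a 1,3-dipolar cycloaddition of a sulfine (a thiocarbonyl oxide) to an alkyne.

The 4-nitrophenyl member and the tert-butyl member share their alkyne, a terminal alkyne whose triple bond joins C1, which carries a trifluoromethyl group, to C4, which carries a hydrogen. They also share the reacting unit of the sulfine: C7 is doubly bonded to S2, and S2 bears a positive formal charge and is singly bonded to O8, which bears a negative one. A methyl group stands on C7 in both sulfines. In each reaction the three atoms C7, S2 and O8 add across the triple bond. Two new bonds, C7-C4 and O8-C1, close a ring, and the drawing shows no bond breaking. C7-S2 drops to a single bond, and C4-C1 goes from a triple to a double bond. The one group that is changed is the second substituent on C7, an atom that forms a new bond, so this group sits directly on a reacting atom. In the 4-nitrophenyl member a benzene ring is attached there, with its nitro group para to C7; in the tert-butyl member a quaternary carbon with three methyl groups is attached there. Each product is a five-membered ring running C7, S2, O8, C1, C4, uncharged, with a double bond between C1 and C4 and the trifluoromethyl group on C1. C7 in each product carries four different substituents and is drawn with one configuration.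

Gaps of 1.0 kcal/mol or less are left uncalled; the numbers compared are electronic energies in the gas phase; a barrier means, for both members, the height above the separated molecules; the geometries come from B3LYP-D3(BJ)/def2-SVP for both levels.

For the 4-nitrophenyl member the barrier at B3LYP-D3(BJ)/def2-SVP is 11.3 kcal/mol, for the tert-butyl member it is 12.3 kcal/mol; at 1.0 kcal/mol apart the two are too close to call.

The barriers at B3LYP-D3(BJ)/def2-TZVP are 19.0 kcal/mol for the 4-nitrophenyl member and 20.6 kcal/mol for the tert-butyl member; the 4-nitrophenyl member's is the lower by 1.6 kcal/mol.

With the change of level the 4-nitrophenyl member's barrier moves by +7.7 kcal/mol and the tert-butyl member's by +8.3 kcal/mol; taken as the tert-butyl member's barrier less the 4-nitrophenyl member's, the gap is +1.0 kcal/mol at B3LYP-D3(BJ)/def2-SVP and +1.6 kcal/mol at B3LYP-D3(BJ)/def2-TZVP, a move of 0.6 kcal/mol.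

Taking the counted pairs of the class together, 562 pairs of 457 reactions, the sizes of the moves have these medians: 8.1 kcal/mol for a barrier, 0.6 kcal/mol for a gap; for eight of ten gaps the move is 1.0 kcal/mol or less; where the gap is called at B3LYP-D3(BJ)/def2-SVP, in 276 pairs, the order holds at B3LYP-D3(BJ)/def2-TZVP in 217, turns in none and is too close to call in 59; the count takes in this pair too.

With a further pair of the class in view, what the gap is at B3LYP-D3(BJ)/def2-SVP serves as the estimate at B3LYP-D3(BJ)/def2-TZVP, and eight of ten stay within 1.0 kcal/mol of that; the barriers themselves move at least twice as far: 8.1 kcal/mol in the median against 0.6 kcal/mol; what is counted is what the change of level does to a pair's gap, not the error of either level.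

With 0.6 kcal/mol, the move of this pair's gap lies within the allowance of 1.0 kcal/mol; at B3LYP-D3(BJ)/def2-SVP the two are too close to call; at B3LYP-D3(BJ)/def2-TZVP the 4-nitrophenyl member has the lower barrier.

How often such an estimate holds was counted on some computed cases of the class; for further cases it may hold less often.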